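Exam question: in `COC(=O)[N-:1][N+:5](C)=[CH2:9].N#CC[C:4]#[CH:7]>>COC(=O)[N:1]1[N:5](C)[CH2:9][CH:7]=[C:4]1CC#N`, which bonds have to be made and broken among the atoms N1, N5, C9, C7 and C4, and what stands at each of these atoms?

The step drawn here, read from left to right, is a 1,3-dipolar cycloaddition of an azomethine imine to an alkyne.

C9-C7 and N1-C4 are the two bonds that have to be made, and both are new on the product side. No bond has to be broken outright: C9-N5 drops to a single bond, and C7-C4 drops to a double bond. One reactant, `[CH2:9]=[N+:5](C)[N-:1]C(=O)OC`, is a neutral molecule drawn with two formal charges: N1 carries the negative one and N5 the positive one. N1 also bears the methoxycarbonyl group, and N5 bears a methyl group beside its double bond to the methylene end C9. The other reactant, `[CH:7]#[C:4]CC#N`, is a terminal alkyne: C7 is the end carbon, with one hydrogen on it, and C4 carries the cyanomethyl group. The product, `COC(=O)[N:1]1[C:4](CC#N)=[CH:7][CH2:9][N:5]1C`, is a single neutral molecule with a five-membered ring and no formal charges. The cyanomethyl group and the methoxycarbonyl group stand on neighbouring ring atoms there, C4 and N1.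

A reaction energy here is the product side's energy less the reactant side's, taken between the separate, relaxed molecules of the two sides; throughout this class two molecules become one; a single level serves throughout, B3LYP-D3(BJ)/def2-SVP in the gas phase, for geometries and harmonic frequencies too. This step's reaction energy: -72.5 kcal/mol in electronic energy, -68.1 kcal/mol with zero-point energy; the correction is +4.4 kcal/mol. Every vibration keeps some energy even at absolute zero, its zero-point energy; two molecules end as one, so free motion has turned into further vibrations, and the product side holds more zero-point energy. Leaving the class aside and counting all 22,029 computed steps in which two molecules become one, none larger than 28 non-hydrogen atoms, the median of the corrections is +4.5 kcal/mol and four in five fall between +3.4 kcal/mol and +5.6 kcal/mol; for a step whose class is not counted, that gives: electronic reaction energy plus 4.5 kcal/mol, margin 1.1 kcal/mol. That margin comes from the classes counted, most of them cycloadditions, and holds less often outside them. Within the class, over 137 counted steps, the correction has its median at +4.4 kcal/mol; +4.0 kcal/mol to +4.7 kcal/mol holds four of five; the step told here stands inside that range. For a further step of the class: add 4.4 kcal/mol to its electronic reaction energy to obtain the one with zero-point energy; margin 0.4 kcal/mol, that range's farthest reach from its median; both margins are on the correction between the two kinds of energy, neither on the level's own error. Worked on this step, the rule by the count of molecules gives -68.0 kcal/mol; computed: -68.1 kcal/mol; 0.1 kcal/mol apart, inside the count's margin of 1.1 kcal/mol. The class's rule on this step: -72.5 kcal/mol plus 4.4 kcal/mol gives -68.1 kcal/mol, which is the computed value to the tenth; of the two the class's rule lands nearer.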